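The forecaster's first thought on seeing `C[C:6](=O)/[N:2]=[C:5](/N)[CH:3](C)C` beside `C[C:6](=O)[CH:3](C)C` and `N[C:5]#[N:2]` was of a ring of four reacting atoms. The forecaster pictured the isopropyl carbon shifting from the amidine carbon to the acyl carbon while the acyl carbon lets go of the nitrogen.

What do the drawn structures themselves say? In the reactant C3 is bonded to C5, C5 is doubly bonded to N2, and N2 is bonded to the acyl carbon C6. In the products C3 sits on C6 in a ketone, and C5 and N2 share a triple bond. So C3-C6 forms, C3-C5 breaks and C6-N2 breaks.

How high did the forecaster think the barrier would be? It reasoned that a saturated carbon migrating in a four-membered arrangement, with two sigma bonds breaking, would have poor orbital overlap, so the barrier should be very high. The forecaster thought that three things would take something off it. The acyl carbon was expected to accept the migrating carbon through its carbonyl pi system. The amino group on the amidine carbon should, in the forecaster's view, support the developing nitrile by donation. The secondary carbon was expected to carry partial radical or ionic character better than a methyl group would.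

What of the geometry? The forecaster expected the breaking bond from the isopropyl carbon to be substantially stretched. The new bond was expected to be long as well, because the forecaster pictured the four-membered arrangement keeping the migrating carbon roughly between its two carbon partners. With both bonds thought to be stretched about equally, the forecaster judged that the transition state would be central.

The energies are electronic energies at B3LYP-D3/TZVP in the gas phase, each side as the set optimised it, each molecule on its own: the energies and the saddle point come from the RGD1 data set, which assigned the saddle point to this reaction with a trained classifier and reports no path followed from it at a DFT level. Ours are the bond orders (Wiberg, IAO basis) and the IAO charges, at B3LYP-D3(BJ)/def2-SVP on the set's geometries.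

Where does C3 stand between its two partners? The optimised saddle point has C3-C6 measuring 2.11 Å at the transition state. On that forming bond: the forecast of 2.15 Å for C3-C6 came out 0.04 Å too long, which counts as a hit.

And the bond that C3 gives up? The same structure shows C3-C5 measuring 2.39 Å. The forecast of 2.10 Å for C3-C5 came out 0.29 Å too short.

The third changing bond of the ring is the one from the acyl carbon to nitrogen, and here the geometry has C6-N2 measuring 1.74 Å.

How far has each bond come in bond order? Taking the two bonds at C3: C3-C6 has made 42% of its change in bond order, and C3-C5 has made 77% of its change in bond order. For the bond to nitrogen, C6-N2 has made 54% of its change in bond order. Beside these stands a bond order of 2.18 for C5-N2. Over the ring, the three forming and breaking bonds have made 58% of their change in bond order on average. As to the look of the saddle point, the blind forecast that the transition state would be central holds: this is a central transition state.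

What separates the two sides in energy? The calculation gives a reaction energy that comes to 24.0 kcal/mol. For the back reaction there is a reverse barrier above the separate products that comes to 75.8 kcal/mol.

How high, finally, is the climb? The saddle point stands at a barrier of 99.8 kcal/mol above the reactant. Against this number, the blind forecast of 90.0 kcal/mol for the barrier came out 9.8 kcal/mol too low.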